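Let us put the step on the board: `CO[C:3]([CH-:4][N+:8]#[C:10]C)=[C:7](C)[CH3:6]>>CO/[C:3](=[CH:4]/[N:8]=[CH:10]/C)[C:7](C)=[CH2:6]`. We begin with the groups around the reacting atoms. On the left, C10 carries a methyl group and is drawn with a triple bond to the positively charged N8. On the other side of N8 stands C4, which bears the negative charge and one hydrogen. C4 is attached to C3, and C3 carries a methoxy group. C3 is double-bonded to C7, and C7 carries two methyl groups. One of these is C6, and H6 sits on it.

Now we compare the two sides. H6 has moved from C6 to C10: H6-C6 breaks and H6-C10 forms. In the product drawing, C6-C7 rises to a double bond, C3-C4 rises to a double bond, N8-C10 drops to a double bond and C7-C3 drops to a single bond. The step drawn here, read from left to right, is a [1,6] shift of hydrogen from a methyl group, cis to the dipole on the far carbon of the vinyl group, to the nitrile carbon of a C-vinyl nitrile ylide, giving a 2-azatriene.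

How high is the barrier for this hydrogen shift, and what do other levels give for the same saddle point? The saddle point and the minima on both sides were optimised at B3LYP-D3(BJ)/def2-SVP, and every other level we meet today is a single point on those structures. The setting, unless another is named: electronic energy, B3LYP-D3(BJ)/def2-SVP, the gas phase, with a barrier measured from the reactant at its lowest located minimum. The geometry's own level gives a barrier of 13.3 kcal/mol at B3LYP-D3(BJ)/def2-SVP in the gas phase, in electronic energy, above the reactant at its lowest located minimum.

We turn to the next level, where the calculation finds a barrier of 11.9 kcal/mol at PBE0-D3(BJ)/def2-SVP//B3LYP-D3(BJ)/def2-SVP in the gas phase, in electronic energy, above the reactant at its lowest located minimum. What if we keep that functional and change the basis set? We arrive at a barrier of 13.0 kcal/mol at PBE0-D3(BJ)/def2-TZVP//B3LYP-D3(BJ)/def2-SVP in the gas phase, in electronic energy, above the reactant at its lowest located minimum. Two further functionals remain on our list. One of them gives a barrier of 14.3 kcal/mol at ωB97X-D/def2-SVP//B3LYP-D3(BJ)/def2-SVP in the gas phase, in electronic energy, above the reactant at its lowest located minimum. The other gives a barrier of 17.0 kcal/mol at ωB97M-V/def2-TZVP//B3LYP-D3(BJ)/def2-SVP in the gas phase, in electronic energy, above the reactant at its lowest located minimum.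

What about the product end of the path? The geometry's own level has a reaction energy of -24.4 kcal/mol at B3LYP-D3(BJ)/def2-SVP in the gas phase, in electronic energy, between the reactant and the product, each at its lowest located minimum. On the same structures we also have a reaction energy of -24.5 kcal/mol at PBE0-D3(BJ)/def2-TZVP//B3LYP-D3(BJ)/def2-SVP in the gas phase, in electronic energy, between the reactant and the product, each at its lowest located minimum. The last level on our list brings a reaction energy of -27.3 kcal/mol at ωB97M-V/def2-TZVP//B3LYP-D3(BJ)/def2-SVP in the gas phase, in electronic energy, between the reactant and the product, each at its lowest located minimum.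

Back to the barrier, and now we set each level against the geometry's own. Going from B3LYP-D3(BJ)/def2-SVP to PBE0-D3(BJ)/def2-SVP//B3LYP-D3(BJ)/def2-SVP, in electronic energy in the gas phase, lowers the barrier, counted from the reactant at its lowest located minimum, by 1.4 kcal/mol. With the basis set changed as well, going from B3LYP-D3(BJ)/def2-SVP to PBE0-D3(BJ)/def2-TZVP//B3LYP-D3(BJ)/def2-SVP, in electronic energy in the gas phase, moves the barrier, counted from the reactant at its lowest located minimum, by 0.3 kcal/mol: the two values count as about the same. Finally, going from B3LYP-D3(BJ)/def2-SVP to ωB97M-V/def2-TZVP//B3LYP-D3(BJ)/def2-SVP, in electronic energy in the gas phase, raises the barrier, counted from the reactant at its lowest located minimum, by 3.7 kcal/mol.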